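At the reactant end of the path, before any bond has started to change, there is a single molecule built around a six-membered ring of four carbons and two nitrogens. The reaction takes this molecule to two products: `C[C@@H:2]1[CH:9]=[C:8](c2cccc(C#N)c2)[CH2:1][N:7]=[N:4]1>>C/[CH:2]=[CH:9]/[C:8](c1cccc(C#N)c1)=[CH2:1].[N:7]#[N:4]`.

The step drawn here, read from left to right, is a retro-Diels-Alder loss of dinitrogen from a 3,6-dihydropyridazine to a diene.

How is the ring joined up? Going round from C2, the ring atoms are C9, C8, C1, N7 and N4, and N4 is bonded back to C2. The ring has two double bonds as drawn, C9-C8 and N7-N4, which stand opposite each other. The other four ring bonds are drawn single.

What sits on the reacting atoms? C2 bears a methyl group and one hydrogen, and it is the stereocentre of the molecule. C9 bears one hydrogen. C8 bears a phenyl ring, and this phenyl ring carries a cyano group at its meta position, so the cyano group stands on no atom of the six-membered ring. C1 is a methylene carbon with two hydrogens. N4 and N7 bear no group at all.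

Which bonds break? Two bonds break: C2-N4 and C1-N7. Each joins a ring nitrogen to a ring carbon, and no new bond forms between atoms that were apart. The two are different as drawn: C2-N4 ends at the carbon with the methyl group, and C1-N7 ends at the methylene carbon. With both bonds gone, the ring falls into two parts, dinitrogen `N#N` and the diene `C=C(/C=C/C)c1cccc(C#N)c1`.

What becomes of the remaining ring bonds? N7-N4 rises to a triple bond. C2-C9 rises to a double bond, and so does C8-C1. C9-C8 drops to a single bond.

Where do the groups end up? The diene runs through C2, C9, C8 and C1. The methyl group stays on C2, at one end of the diene, and the double bond C2-C9 is drawn trans. C2 is no stereocentre in the product. C1 is a methylene end at the other terminus. C8 is an inner carbon of the diene and still bears the phenyl ring with its cyano group.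

A bond's progress is the share made of its change in Wiberg bond order from end to end of the path; the energies, electronic, in the gas phase, at B3LYP-D3(BJ)/def2-SVP, count from the minimum at the reactant end of the path.

8.7 kcal/mol up to the saddle point, -31.5 kcal/mol from end to end of the path.

At the saddle point C2-N4 measures 1.89 Å (bond order 0.53) and C1-N7 measures 1.76 Å (bond order 0.64).

The 337 steps of its class, computed alike, have a median of 39% for how far the two breaking bonds have come at the saddle point, and eight of ten lie between 35% and 41%; here it is 38% on the mean: this step lies inside that span.

Halved at the median of their reaction energies, -31.5 kcal/mol, these steps show a median of 38% at the saddle points of the more downhill half and of 39% in the other half: within a point of each other: in this class the two halves do not part; this step is of the more downhill half.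

Three classes, computed alike and ordered by their median reaction energies, each with that median and, behind it, the median of how far the bonds have come at its saddle points: a 1,3-dipolar cycloaddition of a nitrile imine to an alkyne, 163 steps: -107.9 kcal/mol, 15%; this step's class, 337 steps: -31.5 kcal/mol, 39%; a loss of dihydrogen from a cyclohexa-1,4-diene to an arene, 113 steps: -2.4 kcal/mol, 48%.

On a next step of this step's class allow for 4 points to either side of the class's median: eight of ten or more of its steps lie within that.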